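Start with what a chemist sees on the page. One reaction is `C[C:7](=[CH2:1])[C:3](Cl)=[CH2:6].c1coc([CH:2]=[O:9])n1>>C[C:7]1=[C:3](Cl)[CH2:6][C@@H:2](c2ncco2)[O:9][CH2:1]1` and the other is `C[C:7](=[CH2:1])[C:3](Cl)=[CH2:6].FC(F)[CH:2]=[O:9]>>C[C:7]1=[C:3](Cl)[CH2:6][C@@H:2](C(F)F)[O:9][CH2:1]1`. The diene `[CH2:1]=[C:7](C)[C:3](=[CH2:6])Cl` is the same in both, with a methyl group on C7 and a chlorine on C3. Only the aldehyde differs: `[O:9]=[CH:2]c1ncco1` carries an oxazol-2-yl group and `[O:9]=[CH:2]C(F)F` carries a difluoromethyl group. That group sits directly on C2, the carbonyl carbon, an atom that gains a bond. Two bonds form: C6-C2 joins one diene end to that carbon, and C1-O9 joins the other diene end to the carbonyl oxygen.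

From the structures alone, the forecaster reasoned that the diene would push electrons into the carbonyl and that the barrier would fall as the group on C2 pulled density out of the carbon-oxygen double bond. It expected the two fluorines to make C2 strongly electrophilic. The forecaster thought the oxazol-2-yl ring would withdraw as well, but that its conjugation would stabilize the aldehyde before reaction and spread the activation across the ring. The forecaster concluded that the difluoromethyl aldehyde would have the lower barrier, and it guessed how wide the gap would be.

Energies are given in electronic energy at ωB97M-V/def2-TZVP//B3LYP-D3(BJ)/def2-SVP in the gas phase and a barrier is counted from the separated molecules, unless something else is named. The blind forecast that the difluoromethyl member would have the lower barrier holds: the barrier in electronic energy above the separated molecules at ωB97M-V/def2-TZVP//B3LYP-D3(BJ)/def2-SVP in the gas phase for the difluoromethyl member, 18.7 kcal/mol, is lower than that for the oxazol-2-yl member, 21.1 kcal/mol. On the size of the gap, the blind forecast of 2.5 kcal/mol for the gap by which the difluoromethyl member would lie below the other, both barriers taken in electronic energy above the separated molecules at ωB97M-V/def2-TZVP//B3LYP-D3(BJ)/def2-SVP in the gas phase, came out 0.1 kcal/mol too large, which counts as a hit. In the calculation, the barrier in electronic energy above the separated molecules at ωB97M-V/def2-TZVP//B3LYP-D3(BJ)/def2-SVP in the gas phase of the oxazol-2-yl member lies 2.4 kcal/mol above that of the difluoromethyl member.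

Next I look at each transition state. By bond order is meant the Wiberg bond order in the IAO basis, by charge the IAO charge, at B3LYP-D3(BJ)/def2-SVP. The group stands on C2. The bond I ask about next is C6-C2, then C1-O9 at the oxygen. At the transition state of the difluoromethyl member, C6-C2 is further along than C1-O9. How evenly do the two new bonds come along in each member? The synchronicity at the transition state of the oxazol-2-yl member, 0.91, is larger than that at the transition state of the difluoromethyl member, 0.77. The two members are about the same in the mean share of their change in bond order that the two forming bonds have made, the charge on C6, the charge on C1, the charge on C2 and the charge on O9, all at the transition state.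

Now the far end of the step. The products are `C[C:7]1=[C:3](Cl)[CH2:6][C@@H:2](c2ncco2)[O:9][CH2:1]1` and `C[C:7]1=[C:3](Cl)[CH2:6][C@@H:2](C(F)F)[O:9][CH2:1]1`, each with a ring of six atoms that holds O9. In both, C3-C7 rises to a double bond, and C6-C3, C7-C1 and C2-O9 each drop to a single bond. For the step as a whole, the reaction energy in electronic energy between the separate, relaxed molecules of the two sides at ωB97M-V/def2-TZVP//B3LYP-D3(BJ)/def2-SVP in the gas phase for the difluoromethyl member, -36.1 kcal/mol, is lower than that for the oxazol-2-yl member, -30.6 kcal/mol.

A second pair of barriers stands beside the first: the barrier in electronic energy above the separated molecules at B3LYP-D3(BJ)/def2-SVP in the gas phase for the difluoromethyl member, 11.9 kcal/mol, is lower than that for the oxazol-2-yl member, 15.2 kcal/mol.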